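`O=c1o[cH:3][cH:5][cH:4][c:7]1C(F)(F)F.c1csc([C:2]#[CH:8])c1>>O=C1O[C@H:3]2[CH:5]=[CH:4][C@:7]1(C(F)(F)F)[C:2](c1cccs1)=[CH:8]2`

`O=c1o[cH:3][cH:5][cH:4][c:7]1C(F)(F)F.CC(C)(C)[C:2]#[CH:8]>>CC(C)(C)[C:2]1=[CH:8][C@H:3]2OC(=O)[C@:7]1(C(F)(F)F)[CH:4]=[CH:5]2`

The two reactions drawn here belong to one class: read from left to right, each is a Diels-Alder reaction of a 2-pyrone with an alkyne.

The single change between the two structures is the group on C2 of the alkyne. The 2-thienyl member carries a 2-thienyl group there, a sulfur ring joined through the carbon next to sulfur; the tert-butyl member carries a tert-butyl group, a carbon with three methyl groups. Everything else in the drawing is the same in both.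

In the pyrone, the ring oxygen is bonded to the carbonyl carbon. C3 is the ring carbon on the other side of that oxygen and carries a hydrogen. C5 and C4 are the next two carbons. C7 bears a trifluoromethyl group and is bonded to the carbonyl carbon. The alkyne is a terminal one: C8 holds the hydrogen and C2 holds the group.

Two bonds form, C7-C2 and C3-C8, and none of the drawn bonds breaks. C5-C3 and C7-C4 drop to single bonds, C4-C5 rises to a double bond, and C2-C8, a triple bond in the alkyne, ends as a double bond. The changed group stands directly on C2, an atom that gains a bond.

Each product is a bridged bicycle with C3 and C7 as bridgeheads, linked by three two-atom bridges: C5 and C4 with their double bond, C8 and C2 with theirs, and the ring oxygen with the carbonyl carbon.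

The barriers are given in electronic energy, all of them at B3LYP-D3(BJ)/def2-SVP; each structure is the one optimised in the gas phase, with the solvent model added by a single-point calculation; either member's barrier starts from the separated molecules; two barriers that lie 1.0 kcal/mol or less apart count as too close to call.

In the gas phase, the 2-thienyl member has a barrier of 14.1 kcal/mol and the tert-butyl member one of 18.9 kcal/mol; between the two lies a gap of 4.8 kcal/mol, the 2-thienyl member being the lower.

For the 2-thienyl member the barrier in a conductor-like polarizable continuum model of toluene is 14.2 kcal/mol, for the tert-butyl member it is 19.4 kcal/mol; the gap is 5.2 kcal/mol, and the lower barrier is the 2-thienyl member's.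

Between the gas phase and the conductor-like model of toluene the two barriers move by +0.1 kcal/mol (the 2-thienyl member) and +0.5 kcal/mol (the tert-butyl member); taken as the tert-butyl member's barrier less the 2-thienyl member's, the gap is +4.8 kcal/mol in the gas phase and +5.2 kcal/mol in the conductor-like model of toluene, a move of 0.4 kcal/mol.

Among 533 counted pairs that 315 reactions of the class form, 0.7 kcal/mol is the median size of a barrier's move and 0.2 kcal/mol that of a gap's; eight of ten gaps move by 0.5 kcal/mol or less; 344 of the pairs have a gap that is called in the gas phase: in the conductor-like model of toluene the order is kept in 320 of these, turned round in none and too close to call in 24; this pair is among those counted.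

For a further pair of this class, the gap in the conductor-like model of toluene is usually found within 0.5 kcal/mol of the gap in the gas phase; a barrier by itself moves by 0.7 kcal/mol in the median, at least twice as far as a gap (0.2 kcal/mol); the 0.5 kcal/mol comes from the spread of the gaps' moves and says nothing of the error of the continuum model.

This pair's own move of the gap, 0.4 kcal/mol, lies within the 0.5 kcal/mol that covers eight cases of ten; the pair's order holds: the 2-thienyl member has the lower barrier in the gas phase and in the conductor-like model of toluene.

How often such an estimate holds was counted on some computed cases of the class; for further cases it may hold less often.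

The gas-phase barriers are better taken from ωB97M-V/def2-TZVP, which on the same geometries gives 24.0 kcal/mol for the 2-thienyl member and 26.0 kcal/mol for the tert-butyl member.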